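Note to self: one saddle point, several numbers that all get called the barrier. The reaction as drawn: `N1C(=O)CCc2ccc(cc21)OCCC[N:2](CC#C)Cc1ccccc1.C[CH2:3][Br:9]>>C#CC[N@+:2](CCCOc1ccc2c(c1)NC(=O)CC2)(Cc1ccccc1)[CH2:3]C.[Br-:9]`. Look at the reacting atoms. N2 is a neutral amine nitrogen with three carbon groups on it: a benzyl group, a propargyl group with its terminal alkyne, and a propyl chain that runs to an aryl ether oxygen. That oxygen sits on a benzene ring fused to a six-membered lactam ring. C3 is the methylene carbon of the bromoethane, with a methyl group and Br9 on it. The step is a displacement of halide from an alkyl halide by a tertiary amine. N2-C3 forms and C3-Br9 breaks. In the product N2 carries four carbon groups and a formal positive charge, and Br9 is bromide. So, how high is the barrier? Which kind of energy does a quoted number belong to, and what is its zero?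

Convention for these notes: numbers mean gas-phase electronic energy, measured from the separated molecules, unless said otherwise. Both energies and geometries were taken from OrbMol v2, a neural network potential. On that convention, this step has a barrier that comes to 26.3 kcal/mol in electronic energy above the separate molecules. The path was followed from one starting conformer.

Now the kind of energy. The treatment of low modes after Grimme gives each vibration an entropy between that of a harmonic oscillator and that of a free rotor, nearer the rotor the softer the vibration, while zero-point energy and enthalpy stay harmonic. With that treatment, the step has a barrier that comes to 40.7 kcal/mol in free energy (298 K and 1 atm, low modes after Grimme) above the separate molecules. Free energy instead of electronic energy raises the barrier measured from the separated molecules by 14.4 kcal/mol.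

Next, the zero of the count. Two partners offer two candidates for it. Back in electronic energy, the other zero gives a barrier that comes to 31.1 kcal/mol in electronic energy above the complex of the two partners. Counting from the two partners' complex instead of the separated molecules adds 4.8 kcal/mol to the electronic barrier. The free-energy counterpart is a barrier that comes to 32.7 kcal/mol in free energy above the partners' complex. The potential approximates ωB97M-V in def2-TZVPD.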